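`CC[S@:8](=O)[O:1][CH2:7][C:4]#[C:6]c1ccc(OC)cc1`

The reacting atoms carry three groups as drawn: an ethyl group and an oxo oxygen on S8, and on C6 a phenyl ring with a methoxy group para to the alkyne. The step is drawn as `CC[S@:8](=O)[O:1][CH2:7][C:4]#[C:6]c1ccc(OC)cc1>>CC[S@:8](=O)(=[O:1])[C:6](c1ccc(OC)cc1)=[C:4]=[CH2:7]`. The step drawn here, read from left to right, is a [2,3] rearrangement of a propargyl sulfinate to an allenyl sulfone.

How are these atoms linked in the reactant? S8 is joined through O1 to the methylene carbon C7, C7 is joined to C4, and C4 is triply bonded to C6. C4 bears no substituent of its own: its neighbours are C6 and C7 alone. S8 has three bonded neighbours here.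

What does the product hold at these atoms? C6 bears S8 and the aryl ring, and C6, C4 and C7 make up an allene unit with C7 as its methylene end. S8 has four bonded neighbours, among them two oxo oxygens, of which O1 is one.

Which bonds change? C6-S8 forms and C7-O1 breaks. C4-C7 rises to a double bond, and O1-S8 rises to a double bond. C6-C4 is triple in the reactant and double in the product.

What shape do the reacting atoms take at the transition state? They form a ring of five atoms: S8, O1, C7, C4 and C6.

Every structure stays as optimised in the gas phase; a solvent model changes the energy alone; as its zero a barrier has the reactant at its lowest located minimum; all barriers rest on electronic energies from B3LYP-D3(BJ)/def2-SVP. For this step the calculation gives a barrier of 34.0 kcal/mol in the gas phase and of 32.5 kcal/mol in a conductor-like polarizable continuum model of acetonitrile, and the shift is -1.5 kcal/mol. In the class as counted, 79 steps, the shifts centre on a median of -1.9 kcal/mol, with eight of ten inside -3.1 kcal/mol to -1.3 kcal/mol; this step is one of the counted; it lies within that span. For a further step that belongs to this class, take 1.9 kcal/mol off its barrier in the gas phase to estimate the one in the conductor-like model of acetonitrile; the margin on that is 1.2 kcal/mol (so far does the span reach from its median); that margin is on the change of medium alone; more than half of the median shift is margin here (1.2 kcal/mol of 1.9 kcal/mol): the direction carries to a further step, the size much less so. On the present step 34.0 kcal/mol less 1.9 kcal/mol comes out at 32.1 kcal/mol; the calculation in the conductor-like model of acetonitrile gives 32.5 kcal/mol, and that leaves 0.4 kcal/mol, inside the margin; had nothing been taken off, 1.5 kcal/mol would lie between the two.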